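The bonds in question carry their labels in `CS(=O)(=O)[N:2]=[N+:6]=[N-:7].CO/[CH:8]=[CH:5]\C>>CO[C@@H:8]1[N:7]=[N:6][N:2](S(C)(=O)=O)[C@@H:5]1C`: N2-C5 and N7-C8 form, C5-C8 drops to a single bond and N2-N6 drops to a single bond. The new ring holds five atoms, C5, C8, N7, N6 and N2, with the methoxy group on C8, the methyl group on C5 and the sulfonyl group on N2. As drawn, from left to right, this step is a 1,3-dipolar cycloaddition of an azide to an alkene.

What has to be known before anyone quotes a barrier for this step? Which kind of energy is meant? From which zero is it counted, and at which level of theory? How far does the number move when each of these choices is changed? The convention has to come before the number: the setting, unless another is named: electronic energy, ωB97M-V/def2-TZVP//B3LYP-D3(BJ)/def2-SVP, the gas phase, with a barrier measured from the separated molecules. In that setting the calculation places the saddle point at a barrier of 20.4 kcal/mol above the separated molecules, in electronic energy at ωB97M-V/def2-TZVP//B3LYP-D3(BJ)/def2-SVP in the gas phase.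

Now the sceptic goes through the kinds of energy one at a time. What becomes of this number once the zero-point vibrations are counted? The saddle point then stands at a barrier of 21.7 kcal/mol above the separated molecules, in electronic energy with zero-point energy at ωB97M-V/def2-TZVP//B3LYP-D3(BJ)/def2-SVP in the gas phase. And in enthalpy? The computed value is a barrier of 21.0 kcal/mol above the separated molecules, in enthalpy at ωB97M-V/def2-TZVP//B3LYP-D3(BJ)/def2-SVP in the gas phase. Free energy is the next thing to ask for, and here the saddle point stands at a barrier of 35.6 kcal/mol above the separated molecules, in free energy (harmonic, 1 atm) at ωB97M-V/def2-TZVP//B3LYP-D3(BJ)/def2-SVP in the gas phase.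

That figure treats every vibration as harmonic, and the soft ones deserve a second question. The treatment of low modes after Grimme gives each vibration an entropy between that of a harmonic oscillator and that of a free rotor, nearer the rotor the softer the vibration, and leaves zero-point energy and enthalpy harmonic. Treated that way, the saddle point comes out at a barrier of 35.7 kcal/mol above the separated molecules, in free energy (low modes after Grimme, 1 atm) at ωB97M-V/def2-TZVP//B3LYP-D3(BJ)/def2-SVP in the gas phase. What does the standard state do? The harmonic treatment now gives a barrier of 33.7 kcal/mol above the separated molecules, in free energy (harmonic, 1 M) at ωB97M-V/def2-TZVP//B3LYP-D3(BJ)/def2-SVP in the gas phase. The treatment of low modes gives a barrier of 33.8 kcal/mol above the separated molecules, in free energy (low modes after Grimme, 1 M) at ωB97M-V/def2-TZVP//B3LYP-D3(BJ)/def2-SVP in the gas phase.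

How much hangs on the level of theory? Level after level on the same structures (the saddle point and the minima on both sides, from B3LYP-D3(BJ)/def2-SVP), the barrier in electronic energy above the separated molecules in the gas phase reads 12.5 kcal/mol at B3LYP-D3(BJ)/def2-SVP, 23.0 kcal/mol at M06-2X/def2-TZVP, 16.6 kcal/mol at PBE0-D3(BJ)/def2-TZVP, 17.8 kcal/mol at ωB97X-D/6-311+G(d,p) and 20.4 kcal/mol at ωB97M-V/def2-TZVP. How far does each of the other levels stand from the one that supplied the geometries? Taking them in turn, with B3LYP-D3(BJ)/def2-SVP as the reference, M06-2X/def2-TZVP//B3LYP-D3(BJ)/def2-SVP gives a barrier, counted from the separated molecules, that is 10.5 kcal/mol higher, in electronic energy in the gas phase. Next, with B3LYP-D3(BJ)/def2-SVP as the reference, PBE0-D3(BJ)/def2-TZVP//B3LYP-D3(BJ)/def2-SVP gives a barrier, counted from the separated molecules, that is 4.1 kcal/mol higher, in electronic energy in the gas phase. Then, with B3LYP-D3(BJ)/def2-SVP as the reference, ωB97X-D/6-311+G(d,p)//B3LYP-D3(BJ)/def2-SVP gives a barrier, counted from the separated molecules, that is 5.3 kcal/mol higher, in electronic energy in the gas phase.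

One question remains: where does the step lead? The step shows a reaction energy of -20.4 kcal/mol between the minima at the two ends of the path, in electronic energy at B3LYP-D3(BJ)/def2-SVP in the gas phase. The path has a reaction energy of -25.6 kcal/mol between the minima at the two ends of the path, in electronic energy at ωB97M-V/def2-TZVP//B3LYP-D3(BJ)/def2-SVP in the gas phase.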